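The forecaster could see the drawn structures, the list of bonds that change, and nothing numerical. The reactant `O=[CH:2][C@@:8]1(CO)[NH:9][CH2:5]1` is a three-membered ring of C8, N9 and C5. C8 also carries a hydroxymethyl group and a formyl group, whose carbon is C2 and whose hydrogen is H2. On the product side stand `[NH:9]=[CH2:5]` and `O=[C:2]=[CH:8]CO`. Between the two drawings C8-C5 breaks and C8-N9 breaks, C2-H2 breaks, and C8-H2 forms. No length, bond order, charge or energy was available to the forecaster.

The forecaster reasoned that C8 gives up both ring bonds and would become a carbene-like centre, which the shift of H2 should quench. It reasoned that two broken sigma bonds and a three-centre hydrogen shift would be costly, and that a barrier typical of formyl hydrogen shifts should apply. The forecaster judged C8-N9 to be the weaker and more polar ring bond, and it expected the nitrogen lone pair to support the departing fragment. C8-N9 was therefore expected to be essentially broken at the transition state. The forecaster thought that the opened centre at C8 would draw H2 over. H2 was expected to bridge C2 and C8, with a C8-H2 distance still above that of an ordinary bond between carbon and hydrogen. The forecaster pictured a ring largely open beside a partly transferred hydrogen, and it expected the products to lie above the reactant. From these two points the forecaster concluded that the transition state would be late.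

The data set of Grambow, Pattanaik and Green reports no path followed down from this saddle point; it checked that the motion of the imaginary mode fits the bonds that change. The saddle point and the energies at B97-D3/def2-mSVP are the set's: electronic energies in the gas phase, each side as the set optimised it, the molecules of a side together as one complex. Ours, at B3LYP-D3(BJ)/def2-SVP on the set's geometries, are the bond orders (Wiberg, IAO basis), the IAO charges and any energy named at that level.

The geometry comes first, and within it the ring bond to nitrogen. The optimised structures have C8-N9 at 1.48 Å in the reactant and C8-N9 at 2.50 Å at the transition state. On this distance, the forecast of 2.40 Å for C8-N9 came out 0.10 Å too short, which counts as a hit. The other ring bond is found with C8-C5 at 1.50 Å in the reactant and C8-C5 at 2.08 Å at the transition state. For the migrating hydrogen the bond to C2 shows C2-H2 at 1.12 Å in the reactant and C2-H2 at 1.23 Å at the transition state. The new contact to C8 shows C8-H2 at 1.59 Å, against C8-H2 at 1.09 Å in the products' complex. The blind forecast of 1.40 Å for C8-H2 at the transition state came out 0.19 Å too short. The saddle point carries a single imaginary frequency of 742i cm-1.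

Bond orders say how far each bond has changed in that one structure. For the two ring bonds, C8-N9 has made 83% of its change in bond order at the transition state, and C8-C5 has made 67% of its change in bond order. For the two bonds to H2, C2-H2 has made 37% of its change in bond order, and C8-H2 has made 30% of its change in bond order. The two bonds that gain order show a C8-C2 bond order of 1.52 and a C5-N9 bond order of 1.68. Over the set, on average the four forming and breaking bonds stand at 54% of their change in bond order. Regarding the position of the saddle point, the blind forecast that the transition state would be late does not hold: the transition state is central.

The energies remain. The two sides are set apart by a reaction energy that comes to 4.2 kcal/mol. The back reaction faces a 63.0 kcal/mol reverse barrier above the products' complex. In the forward direction the calculation finds a barrier above the reactant that comes to 67.1 kcal/mol. Against that figure, the blind forecast of 84.0 kcal/mol for the barrier came out 16.9 kcal/mol too high. A second calculation, at the more reliable ωB97M-V/def2-TZVP//B3LYP-D3(BJ)/def2-SVP, gives this step a forward barrier of 78.8 kcal/mol and a reaction energy of +9.5 kcal/mol.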